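Bonds to make and break, read straight off the labels: `CC(C)C[Se:3]C.C[C:9](=[O:4])[O:6][OH:1]>>CC(C)C[Se@@:3](C)=[O:1].C[C:9]([OH:4])=[O:6]`. The step drawn here, read from left to right, is an oxidation of a selenide to the selenoxide by a peracid.

Two bonds form, Se3-O1 and H1-O4, and two break, O1-H1 and O1-O6. On the left stand two molecules. In the selenide, Se3 has two carbon neighbours: a methyl group and the methylene carbon of an isobutyl group. The peracid is peracetic acid, with a methyl group on C9. Its C9 is double-bonded to O4 and single-bonded to O6, O6 is bonded to O1, and O1 carries H1. On the right, O1 has passed from O6 to Se3, and H1 has passed from O1 to O4. The selenoxide has Se3 bonded to the methyl group, the isobutyl group and O1, with Se3-O1 drawn as a double bond. Se3 is drawn there as a stereocentre with a specified configuration, which the selenide does not have. The other product is acetic acid, where C9 bears the methyl group, O4 carries the former H1 and O6 is the carbonyl oxygen. O6-C9 rises to a double bond. C9-O4 drops to a single bond.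

Each reaction energy is taken between the separate, relaxed molecules of the two sides; the comparison is of electronic energies in the gas phase; both levels are run on one set of geometries, from B3LYP-D3(BJ)/def2-SVP. From B3LYP-D3(BJ)/def2-SVP to B3LYP-D3(BJ)/def2-TZVP this step's reaction energy goes from -24.4 kcal/mol to -31.9 kcal/mol; the shift is -7.5 kcal/mol. Within the class, over 36 counted steps, the median shift is -7.0 kcal/mol and eight of ten fall between -7.6 kcal/mol and -5.9 kcal/mol; this step is among those counted and lies inside that span. For a further step in this class, the estimate of the reaction energy at B3LYP-D3(BJ)/def2-TZVP is the value at B3LYP-D3(BJ)/def2-SVP less 7.0 kcal/mol, give or take 1.1 kcal/mol, as far as that span reaches from the median; that margin is on the change of level alone. This step by the rule: -24.4 kcal/mol less 7.0 kcal/mol comes to -31.4 kcal/mol; at B3LYP-D3(BJ)/def2-TZVP the calculation gives -31.9 kcal/mol; 0.5 kcal/mol apart, inside the margin.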